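`[BH3-:9][NH3+:6].C[C:8](C)=[N:2]c1cc(F)cc(F)c1`

Which bonds change in the step below, and what barrier does it have in each of two kinds of calculation? On the imine, C8 bears two methyl groups and N2 bears a phenyl ring with a fluorine atom at both meta positions, and the amine borane has hydrogens on both B9 and N6: `[BH3-:9][NH3+:6].C[C:8](C)=[N:2]c1cc(F)cc(F)c1>>[BH2:9][NH2:6].C[CH:8](C)[NH:2]c1cc(F)cc(F)c1`. As drawn, from left to right, this step is a transfer of two hydrogens from an amine borane to an imine. The amine borane `[BH3-:9][NH3+:6]` has three hydrogens on N6, which carries a formal positive charge, and three on B9, which carries a formal negative charge. N6 and B9 are directly bonded. One hydrogen on each of these atoms takes part: H6 on N6 and H9 on B9. The other four stay where they are. The imine `C[C:8](C)=[N:2]c1cc(F)cc(F)c1` has a double bond between C8 and N2, and neither of these two atoms bears a hydrogen. H6-N6 breaks and H6-N2 forms, which carries H6 from nitrogen to nitrogen. B9-H9 breaks and H9-C8 forms, which carries H9 from boron to carbon. C8-N2 drops to a single bond. Two bonds form and two break, all four of them bonds to hydrogen. What is new in the amine `C[CH:8](C)[NH:2]c1cc(F)cc(F)c1` is a hydrogen on each of the two atoms of the former double bond: C8 now bears the former H9, its two methyl groups and N2, and N2 now bears the former H6, C8 and the ring. In the other product, `[BH2:9][NH2:6]`, B9 and N6 bear two hydrogens each and no formal charge. Geometries from B3LYP-D3(BJ)/def2-SVP; on them electronic energies in the gas phase, barriers from the separated molecules. +5.0 kcal/mol: by so much this step's barrier moves from B3LYP-D3(BJ)/def2-SVP, 5.4 kcal/mol, to B3LYP-D3(BJ)/def2-TZVP, 10.4 kcal/mol. Eight of ten of the 44 steps of its class computed alike show a move between +4.1 kcal/mol and +5.1 kcal/mol, with a median of +4.4 kcal/mol: this step lies inside that span. What to allow for on a next step of this class computed alike: 0.7 kcal/mol around the barrier at B3LYP-D3(BJ)/def2-SVP with the class's median added, as in eight of ten or more of these steps. Held against this step: the sum, 9.8 kcal/mol, lies 0.6 kcal/mol from the barrier at B3LYP-D3(BJ)/def2-TZVP, 10.4 kcal/mol: inside the allowance.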